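Which bonds change in the step `[H]/N=[C:1](\[C-:3]=[NH2+:4])[C:2](N)=O>>N=[C:1]=[C:3]([C:2](N)=O)[NH2:4]`, and how high is its barrier?

In this step, as in every member of its class, a carbon-carbon bond forms, a carbon-carbon bond breaks, a carbon-carbon single bond becomes a double bond and a carbon-nitrogen double bond becomes a single bond; the members are steps that start from one molecule, all from a public data set and recomputed here. The class takes in which changing bonds share an atom and leaves out all else in a structure; in size the members go up to 9 non-hydrogen atoms.

C1 is the hub of the reactant. It is double-bonded to a nitrogen that bears one hydrogen, and its two carbon neighbours are C2 and C3. C2 is the carbon of an amide group: it bears a carbonyl oxygen and an amino group, and its one further bond runs to C1. C3 bears no hydrogen and carries a formal negative charge; its neighbours are C1, by a single bond, and N4, by a double bond. N4 bears two hydrogens and a formal positive charge, and the molecule as a whole is neutral. The amide carbon C2 exchanges one carbon partner for the other: the new bond C2-C3 forms and C2-C1 breaks. In the same step C3-N4 drops to a single bond and C3-C1 rises to a double bond. At the saddle point C1, C2 and C3 form a ring of three atoms, and N4 lies outside it. In the product C3 bears the amide group and the amino group of N4, and both formal charges are gone. C1 now carries two double bonds, one to C3 and one to its nitrogen.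

In this class one molecule passes through the saddle point; level, geometries and harmonic frequencies: B3LYP-D3(BJ)/def2-SVP, gas phase; both barriers count from the minimum at the reactant end of the path. At absolute zero the vibrations still hold energy, the zero-point energy; its change up to the saddle point corrects the electronic barrier. With zero-point energy the barrier of this step reads 29.2 kcal/mol, in electronic energy 31.5 kcal/mol: they differ by the correction, -2.3 kcal/mol. 114 of this class's steps give a median correction of -1.7 kcal/mol; their middle four fifths span -2.2 kcal/mol to -1.3 kcal/mol; the step told here lies under that range. For a further step of the class: its electronic barrier less 1.7 kcal/mol, margin 0.5 kcal/mol: enough in at least four of five counted steps. On this step the rule predicts 29.8 kcal/mol, the calculation finds 29.2 kcal/mol, 0.6 kcal/mol away, outside the margin.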